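In `C/[N:9]=[C:1](\c1cccnc1)[O:6][c:4]1ccccc1>>C[N:9]([C:1](c1cccnc1)=[O:6])[c:4]1ccccc1` the bond to be made is C4-N9 and the bond to be broken is C4-O6. As drawn, from left to right, this step is a Chapman rearrangement. The reactant, `C/[N:9]=[C:1](/[O:6][c:4]1ccccc1)c1cccnc1`, is an imidate, a neutral molecule with no formal charge on any atom. Its central carbon, C1, carries three substituents: a double bond to N9, a single bond to O6, and a pyridine ring. That ring is attached to C1 through a ring carbon one atom removed from the ring nitrogen, and neither the ring nitrogen nor any other atom of the pyridine ring appears among the bonds that change. N9 carries a methyl group beside its double bond to C1. O6 links C1 to C4, and C4 is the ring carbon of an unsubstituted phenyl group. O6 and N9 are both bonded to C1 and have no bond to each other, so the phenyl group passes between two atoms separated by C1. No hydrogen changes place and no atom enters or leaves, so reactant and product are isomers. The product, `C[N:9]([C:1](=[O:6])c1cccnc1)[c:4]1ccccc1`, is a neutral tertiary amide, and what is new in it is the C4-N9 bond and a carbonyl group. O6-C1 rises to a double bond, which leaves O6 bonded to C1 alone. C1-N9 drops to a single bond, and C1 keeps its pyridine ring. N9 now bears three carbons: the methyl carbon, C1 and C4, the phenyl carbon that held O6 in the reactant. Gas phase, electronic energies, barriers from the reactant at its lowest located minimum; the geometries come from B3LYP-D3(BJ)/def2-SVP. The barrier of this step: 43.6 kcal/mol at M06-2X/def2-TZVP; 40.8 kcal/mol at ωB97M-V/def2-TZVP; the move, -2.8 kcal/mol. In its class, 117 steps computed alike, the same change comes to -3.1 kcal/mol in the median and to between -3.9 kcal/mol and -2.7 kcal/mol in eight of ten: this step lies inside that span. In eight of ten or more of these steps the class's median, added to the barrier at M06-2X/def2-TZVP, gave the barrier at ωB97M-V/def2-TZVP to within 0.8 kcal/mol: on a next step of the class computed alike allow for that much. For this step the sum is 40.5 kcal/mol and the barrier at ωB97M-V/def2-TZVP 40.8 kcal/mol: 0.3 kcal/mol apart, within the allowance; with nothing added the two barriers lie 2.8 kcal/mol apart; this step is itself among the 117 steps counted.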